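Notes to self on `Fc1ccc(/[CH:8]=[CH:7]/[O:1][CH2:5][CH:9]=[CH2:6])cc1>>Fc1ccc([C@H:8]([CH2:6][CH:9]=[CH2:5])[CH:7]=[O:1])cc1`. Start with what sits where. C8 carries the para-fluorophenyl ring and is double-bonded to C7. C7 is bonded to O1, and O1 carries the allyl group through the methylene C5. C9 is the middle allyl carbon and C6 is the free methylene end. The fluorine sits at the other end of the ring, away from every reacting atom. Reading across the arrow: C8-C6 forms and O1-C5 breaks. C7-O1 rises to a double bond and C5-C9 rises to a double bond. C8-C7 drops to a single bond and C9-C6 drops to a single bond. The reacting atoms make a ring of six atoms at the saddle point, in the boat shape. C8 ends up with four single bonds, next to the new aldehyde group.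

Before any number, the structure-only reasoning. The forecaster reasoned that the aryl group on C8 stabilises the enol ether by conjugation and that this conjugation is given up in the product. It expected that loss to make the barrier taller than for an unsubstituted allyl vinyl ether. The boat shape should add a further penalty, and the forecaster thought the aryl group would add a bit on top. The remote fluorine was expected to change nothing much. For the reaction energy, the forecaster argued that gaining a carbonyl group and a new carbon-carbon single bond should outweigh what is given up, and that the lost conjugation should take away some of that release.

Convention for these notes: what follows is electronic energy at ωB97M-V/def2-TZVP on geometries from B3LYP-D3(BJ)/def2-SVP in the gas phase wherever nothing else is named, with each barrier counted from the reactant at its lowest located minimum. For the climb to the saddle point the calculation gives a barrier in electronic energy above the reactant at its lowest located minimum at ωB97M-V/def2-TZVP//B3LYP-D3(BJ)/def2-SVP in the gas phase that comes to 35.7 kcal/mol. The blind forecast of 35.0 kcal/mol for the barrier in electronic energy above the reactant at its lowest located minimum at ωB97M-V/def2-TZVP//B3LYP-D3(BJ)/def2-SVP in the gas phase lies 0.7 kcal/mol under the calculated value and counts as a hit. Across the two sides I get a reaction energy in electronic energy between the separate, relaxed molecules of the two sides at ωB97M-V/def2-TZVP//B3LYP-D3(BJ)/def2-SVP in the gas phase that comes to -16.9 kcal/mol. On that quantity: the blind forecast of -13.0 kcal/mol for the reaction energy in electronic energy between the separate, relaxed molecules of the two sides at ωB97M-V/def2-TZVP//B3LYP-D3(BJ)/def2-SVP in the gas phase lies 3.9 kcal/mol over the calculated value.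

Now the starting point of the count. Counting from the path's own end, the same saddle point shows a barrier in electronic energy above the minimum at the reactant end of the path at ωB97M-V/def2-TZVP//B3LYP-D3(BJ)/def2-SVP in the gas phase that comes to 35.7 kcal/mol.

Then the level of theory, with the geometries frozen: keeping the structures of the saddle point and of the minima on both sides as B3LYP-D3(BJ)/def2-SVP gave them, the barrier in electronic energy above the reactant at its lowest located minimum in the gas phase is 29.3 kcal/mol at B3LYP-D3(BJ)/def2-SVP, 30.7 kcal/mol at B3LYP/6-31G(d), 36.0 kcal/mol at M06-2X/6-311+G(d,p), 37.5 kcal/mol at M06-2X/6-31G(d) and 35.7 kcal/mol at ωB97M-V/def2-TZVP. Shifts against the geometry's own level, one at a time. In electronic energy in the gas phase, the change from B3LYP-D3(BJ)/def2-SVP to B3LYP/6-31G(d)//B3LYP-D3(BJ)/def2-SVP raises the barrier, counted from the reactant at its lowest located minimum, by 1.4 kcal/mol. In electronic energy in the gas phase, the change from B3LYP-D3(BJ)/def2-SVP to M06-2X/6-311+G(d,p)//B3LYP-D3(BJ)/def2-SVP raises the barrier, counted from the reactant at its lowest located minimum, by 6.7 kcal/mol. In electronic energy in the gas phase, the change from B3LYP-D3(BJ)/def2-SVP to M06-2X/6-31G(d)//B3LYP-D3(BJ)/def2-SVP raises the barrier, counted from the reactant at its lowest located minimum, by 8.2 kcal/mol.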